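`C[C:7](C)=[S+:6][O-:9].C[C:4]#[CH:1]>>C[C:7]1(C)[S:6][O:9][C:4](C)=[CH:1]1`

`C[C:7](C)=[S+:6][O-:9].c1cc([C:4]#[CH:1])ccn1>>C[C:7]1(C)[S:6][O:9][C:4](c2ccncc2)=[CH:1]1`

Read from left to right, both reactions drawn here are of one class: each is a 1,3-dipolar cycloaddition of a sulfine (a thiocarbonyl oxide) to an alkyne.

The single change between the two structures is the group on C4: the methyl member carries a methyl group there, and the 4-pyridyl member carries a 4-pyridyl group, a six-membered ring of five carbons and one nitrogen, joined to C4 through the ring carbon opposite that nitrogen. C4 is itself a reacting atom, and the changed group stands directly on it. The rest of the drawing is common to both members. The sulfine is the same molecule in each: C7 bears two methyl groups and is double-bonded to S6, which carries a formal positive charge and is joined to O9, which carries a formal negative charge. The other partner is a terminal alkyne, with C1 bearing one hydrogen and triple-bonded to C4. Two bonds form, C7-C1 and O9-C4, and no bond breaks as drawn. C7-S6 drops to a single bond, and C1-C4 drops to a double bond. Each product is a neutral five-membered ring, running C7, S6, O9, C4, C1, with two methyl groups on C7 and the methyl or 4-pyridyl group on C4.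

No structure is optimised anew for the other kind of energy: geometries and harmonic frequencies are those of B3LYP-D3(BJ)/def2-SVP; which barrier is the lower is said only for gaps over 1.0 kcal/mol; the barriers are told at B3LYP-D3(BJ)/def2-SVP, in the gas phase, all of them; either member's barrier starts from the separated molecules; for the free energies every molecule counts as an ideal gas at 1 atm and 298.15 K; at the saddle point the two molecules move as one: of two molecules' translation and rotation only one molecule's is left, and the free energy counts that loss where the electronic energy does not.

For the methyl member the barrier in electronic energy is 14.2 kcal/mol, for the 4-pyridyl member it is 12.9 kcal/mol; the gap is 1.3 kcal/mol, and the lower barrier is the 4-pyridyl member's.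

In free energy one finds a barrier of 27.2 kcal/mol for the methyl member and of 25.5 kcal/mol for the 4-pyridyl member; the gap is 1.7 kcal/mol, and the lower barrier is the 4-pyridyl member's.

The barriers move by +13.0 kcal/mol for the methyl member and by +12.6 kcal/mol for the 4-pyridyl member between electronic energy and free energy; taken as the 4-pyridyl member's barrier less the methyl member's, the gap is -1.3 kcal/mol in electronic energy and -1.7 kcal/mol in free energy, a move of 0.4 kcal/mol.

Across 562 counted pairs of 457 reactions in this class, a single barrier moves by a median of 13.5 kcal/mol, the gap of a pair by a median of 0.4 kcal/mol, signs left aside; eight of ten gaps keep within 0.7 kcal/mol; among the 276 pairs with a called gap in electronic energy the order is the same in free energy for 221, the other way round for none and too close to call for 55; the count holds this pair too.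

For a further pair of this class, take the gap in electronic energy as the estimate of the gap in free energy, usually to within 0.7 kcal/mol; the barriers themselves move at least twice as far: 13.5 kcal/mol in the median against 0.4 kcal/mol; the 0.7 kcal/mol comes from the spread of the gaps' moves and holds nothing of the error of the harmonic treatment.

This pair's own move of the gap, 0.4 kcal/mol, lies within the 0.7 kcal/mol of eight in ten; the order of the two holds, with the 4-pyridyl member the lower in electronic energy as in free energy.

How often such an estimate holds was counted on some computed cases of the class; for further cases it may hold less often.

Oxidised sulfur needs a larger basis than def2-SVP. On the same geometries the more reliable ωB97M-V/def2-TZVP gives electronic barriers of 23.6 kcal/mol for the methyl member and 23.1 kcal/mol for the 4-pyridyl member.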